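Two bonds have to be made in `Cl[c:4]1o[cH:3][cH:9][cH:1]1.COC(=O)OC[CH:8]=[O:2]>>COC(=O)OC[C@@H:8]1[C@@:4]2(Cl)O[C@H:3]([CH:9]=[CH:1]2)[O:2]1`: C4-C8 forms and C3-O2 forms. In the same step C8-O2 drops to a single bond, C1-C9 rises to a double bond, and C4-C1 and C9-C3 each drop to a single bond. The chlorine stays on C4, and the carbonate chain stays on C8. The step drawn here, read from left to right, is a hetero-Diels-Alder reaction of a diene with a heterodienophile. The transition state is endo, and its reacting atoms form a ring of six atoms.

Before anyone quotes a barrier for this saddle point, what has to be known? Which kind of energy is meant? Where does the count start? And how far does the number move when one kind of energy is exchanged for another?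

So the convention comes ahead of any figure: unless something else is named, an energy here is an electronic energy at ωB97M-V/def2-TZVP on geometries from B3LYP-D3(BJ)/def2-SVP in the gas phase and a barrier is counted from the separated molecules. On that footing, the saddle point carries a barrier of 20.5 kcal/mol above the separated molecules, in electronic energy at ωB97M-V/def2-TZVP//B3LYP-D3(BJ)/def2-SVP in the gas phase.

Can that figure stand alone, or does zero-point energy move it? With that term included, the calculation has a barrier of 22.2 kcal/mol above the separated molecules, in electronic energy with zero-point energy at ωB97M-V/def2-TZVP//B3LYP-D3(BJ)/def2-SVP in the gas phase. Seen as a shift, at B3LYP-D3(BJ)/def2-SVP in the gas phase, electronic energy with zero-point energy in place of electronic energy raises the barrier, counted from the separated molecules, by 1.7 kcal/mol.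

And what of enthalpy? The saddle point now stands at a barrier of 21.4 kcal/mol above the separated molecules, in enthalpy at ωB97M-V/def2-TZVP//B3LYP-D3(BJ)/def2-SVP in the gas phase. As a shift, at B3LYP-D3(BJ)/def2-SVP in the gas phase, enthalpy in place of electronic energy moves the barrier, counted from the separated molecules, by 0.9 kcal/mol: the two values count as about the same.

Free energy comes next, and here two further questions open: how are the low modes treated, and which standard state applies? Taking every mode as harmonic, the calculation arrives at a barrier of 36.3 kcal/mol above the separated molecules, in free energy (harmonic, 1 atm) at ωB97M-V/def2-TZVP//B3LYP-D3(BJ)/def2-SVP in the gas phase. As a shift, at B3LYP-D3(BJ)/def2-SVP in the gas phase, free energy (harmonic, 1 atm) in place of electronic energy raises the barrier, counted from the separated molecules, by 15.8 kcal/mol. With the low modes handled after Grimme, the saddle point has a barrier of 36.8 kcal/mol above the separated molecules, in free energy (low modes after Grimme, 1 atm) at ωB97M-V/def2-TZVP//B3LYP-D3(BJ)/def2-SVP in the gas phase.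

That leaves the standard state. A standard state names the reference condition to which a free energy refers: for dissolved molecules, a fixed concentration of each species, and for a gas, a fixed pressure. With a concentration as the reference, the harmonic treatment yields a barrier of 34.4 kcal/mol above the separated molecules, in free energy (harmonic, 1 M) at ωB97M-V/def2-TZVP//B3LYP-D3(BJ)/def2-SVP in the gas phase. The Grimme treatment, on the same reference, yields a barrier of 34.9 kcal/mol above the separated molecules, in free energy (low modes after Grimme, 1 M) at ωB97M-V/def2-TZVP//B3LYP-D3(BJ)/def2-SVP in the gas phase.

One question remains: where does the step lead once the saddle point is passed?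

The step has a reaction energy that comes to 1.9 kcal/mol between the minima at the two ends of the path, in electronic energy at ωB97M-V/def2-TZVP//B3LYP-D3(BJ)/def2-SVP in the gas phase. It also has a reaction energy that comes to 8.3 kcal/mol between the minima at the two ends of the path, in electronic energy at B3LYP-D3(BJ)/def2-SVP in the gas phase.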